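In `CC[C:8]#[N+:4][S-:7].COC(=O)[C:5]#[C:9]C(F)(F)F>>CC[c:8]1[n:4][s:7][c:5](C(=O)OC)[c:9]1C(F)(F)F` the bonds to be made are C8-C9 and S7-C5, and none has to be broken outright. As drawn, from left to right, this step is a 1,3-dipolar cycloaddition of a nitrile sulfide to an alkyne. The nitrile sulfide `CC[C:8]#[N+:4][S-:7]` brings a chain of three atoms: C8, N4 and S7. C8 carries an ethyl group and is tied to N4 by a triple bond. N4 bears the formal positive charge and S7, at the other end of the chain, the formal negative charge. The alkyne `COC(=O)[C:5]#[C:9]C(F)(F)F` brings two reacting atoms, C5 and C9, joined by their own triple bond. C5 carries the methyl ester group, attached through its carbonyl carbon, and C9 carries the trifluoromethyl group. Neither alkyne carbon has a hydrogen on it. Both ends of the chain need a partner: C8 pairs with C9, the carbon with the trifluoromethyl group, and S7 pairs with C5, the carbon with the ester group. C8-N4 and C9-C5 are drawn triple on the left; neither breaks, and each stands as a ring bond on the right. Nitrogen and sulfur stay joined to each other throughout. The ethyl, ester and trifluoromethyl groups take no part in the bond changes as drawn. The product `CC[c:8]1[n:4][s:7][c:5](C(=O)OC)[c:9]1C(F)(F)F` has a new five-membered ring made of C8, N4, S7, C5 and C9, and its nitrogen and sulfur carry no formal charge. On geometries from B3LYP-D3(BJ)/def2-SVP throughout: electronic energies in the gas phase, with barriers from the complex of the two partners. The two molecules first bind to a complex that lies 9.9 kcal/mol below them at B3LYP-D3(BJ)/def2-SVP; the saddle point lies above that complex and 1.5 kcal/mol below the separated molecules: hence the barriers here count from the complex. One caution: in a basis of this size each partner borrows the other's basis functions once the two are close, which lowers the complex and the transition state by a few kcal/mol against the separated molecules (basis-set superposition). This step's barrier is 8.4 kcal/mol at B3LYP-D3(BJ)/def2-SVP and 8.6 kcal/mol at B3LYP-D3(BJ)/def2-TZVP: it moves by +0.2 kcal/mol. Among the 363 steps of its class computed alike the median move is +0.5 kcal/mol; between -0.4 kcal/mol and +1.0 kcal/mol lie eight of ten: this step lies inside that span. A small median move, +0.5 kcal/mol: what counts on a next step of this class computed alike is the allowance, 0.9 kcal/mol around the barrier at B3LYP-D3(BJ)/def2-SVP with the median added: it held in eight of ten or more of these steps. For this step too the sum came within the allowance: 8.9 kcal/mol, 0.3 kcal/mol from its barrier at B3LYP-D3(BJ)/def2-TZVP; with nothing added the two barriers lie 0.2 kcal/mol apart; this step is itself among the 363 steps counted.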